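The two reactants are `C[C:8]#[N:1]` and `N[NH:2][CH:5]=O`. In the nitrile, C8 bears a methyl group and is triply bonded to N1, which has nothing else attached. In the second reactant, N2 sits between an amino group and the formyl carbon C5, and it also bears one hydrogen; C5 bears a hydrogen and is doubly bonded to oxygen. The product, `C/[C:8](=[N:1]/[CH:5]=O)[NH:2]N`, is one molecule in which C8 is bonded to both nitrogens and the formyl group stands on N1. Setting the drawn structures side by side gives the list of changes. C8-N2 forms. N1-C5 forms. N2-C5 breaks. C8-N1, a triple bond in the nitrile, is drawn as a double bond in the product. The four reacting atoms C8, N1, C5 and N2 make up a ring of four atoms at the transition state.

What would one expect from the structures alone? The forecaster reasoned that a ring of four atoms lets the nitrogen lone pairs and the nitrile pi system align poorly with the orbitals they must attack, and it expected a high barrier for that reason. The forecaster thought that the amino group next to N2 should make N2 a better nucleophile toward C8. The forecaster argued that the formyl group delocalises the lone pair of N2, so that the amide bond should be strong and hard to break. The methyl group on C8 was expected to give no help to the attack. The forecaster judged the nitrile nitrogen to be a weak nucleophile until the addition at C8 had begun. The addition of N2 to C8 was therefore expected to run ahead of the cleavage of the amide bond, with a fairly short new bond and an amide bond that would be only moderately stretched. With no second molecule to relay the acyl group, the forecaster expected no relief for the barrier.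

The geometry of the saddle point comes next. The calculation gives 1.71 Å for C8-N2 and 2.00 Å for N1-C5 and 1.61 Å for N2-C5 at the transition state. On the new bond to the nitrile carbon: the forecast of 1.60 Å for C8-N2 is 0.11 Å shorter than the calculated value and counts as a hit. On the amide bond: the forecast of 1.90 Å for N2-C5 is 0.29 Å longer than the calculated value.

Distances of different bonds are hard to set against each other, and bond orders serve here; the charges are IAO charges and the bond orders are of Wiberg's kind, in the IAO basis, at B3LYP-D3(BJ)/def2-SVP on the data set's geometries. The calculation gives C8-N2 with a bond order of 0.59 at the transition state and N2-C5 with a bond order of 0.74, and the second new bond appears as N1-C5 with a bond order of 0.36. The former triple bond appears as C8-N1 with a bond order of 2.22. On how far each has come: C8-N2 has made 50% of its change in bond order, and N2-C5 has made 41% of its change in bond order. For the formyl transfer to the nitrile nitrogen, N1-C5 has made 30% of its change in bond order. On the addition and the cleavage: the blind forecast that C8-N2 would be further along than N2-C5 at the transition state has the numbers leaning in its favour: they put C8-N2 ahead, though not by enough on every measure for a firm call. For the ring as a whole, on average the three forming and breaking bonds stand at 41% of their change in bond order at the transition state, and the saddle point is central.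

How high is the barrier? A word on the convention is needed: energies are given in electronic energy at B3LYP-D3/TZVP in the gas phase, unless something else is named, and a barrier is counted from the separate reactants, each as the data set optimised it on its own. The RGD1 data set reports no path followed from this saddle point at a DFT level; it assigned the saddle point to this reaction with a trained classifier; the energies, at B3LYP-D3/TZVP, are the set's own, and the bond orders and charges are ours, at B3LYP-D3(BJ)/def2-SVP on the set's geometries. The calculation gives a barrier in electronic energy at B3LYP-D3/TZVP in the gas phase (above the separate reactants, each as the data set optimised it on its own) that comes to 54.3 kcal/mol. On the height of the barrier: the blind forecast of 45.0 kcal/mol for the barrier in electronic energy at B3LYP-D3/TZVP in the gas phase (above the separate reactants, each as the data set optimised it on its own) lies 9.3 kcal/mol under the calculated value. For the two sides, the calculation gives a reaction energy of -6.6 kcal/mol in electronic energy at B3LYP-D3/TZVP in the gas phase (between the molecules of the two sides, each as the data set optimised it on its own). For the way back, the calculation gives a 60.9 kcal/mol reverse barrier in electronic energy at B3LYP-D3/TZVP in the gas phase (above the product as the data set optimised it on its own).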